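`O=c1o[cH:6][cH:3][cH:7][c:2]1Cl.CC(C)(C)[C:5]#[CH:1]>>CC(C)(C)[C:5]1=[CH:1][C@@H:6]2OC(=O)[C@@:2]1(Cl)[CH:7]=[CH:3]2`

`O=c1o[cH:6][cH:3][cH:7][c:2]1Cl.O=[N+]([O-])c1ccc([C:5]#[CH:1])cc1>>O=C1O[C@@H:6]2[CH:3]=[CH:7][C@@:2]1(Cl)[C:5](c1ccc([N+](=O)[O-])cc1)=[CH:1]2`

Each of the two reactions drawn here, read from left to right, is a Diels-Alder reaction of a 2-pyrone with an alkyne.

The tert-butyl member and the 4-nitrophenyl member share one diene, a pyrone: a six-membered ring of five carbons and one oxygen, with a carbonyl carbon beside the ring oxygen and a chlorine on the next ring carbon. In the labelled drawing, C2 carries the chlorine and is bonded to the carbonyl carbon, while C6 carries a hydrogen and is bonded to the ring oxygen. C7 and C3 complete the ring, which runs C2, C7, C3, C6. Each partner is a terminal alkyne, with a hydrogen on C1 and a substituent on C5. In both members two bonds form, C2-C5 and C6-C1, and no bond breaks. Within the pyrone, C2-C7 drops to a single bond, C3-C6 drops to a single bond, and C7-C3 rises to a double bond. The triple bond C5-C1 becomes a double bond.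

The one group that is changed is the substituent on C5, an atom that gains a bond. In the tert-butyl member it is a quaternary carbon with three methyl groups, bonded directly to C5. In the 4-nitrophenyl member it is a benzene ring bonded directly to C5, with a nitro group at the ring position para to that bond. Each product is a bicyclic molecule with bridgehead atoms C2 and C6, linked by three two-atom bridges: C5-C1, C7-C3, and the ester unit of carbonyl carbon and ring oxygen. The chlorine remains on C2.

One set of geometries, from B3LYP-D3(BJ)/def2-SVP, serves both kinds of energy, and the harmonic frequencies come from there too; a gap is called only where it is larger than 1.0 kcal/mol; the level B3LYP-D3(BJ)/def2-SVP and the gas phase apply to every barrier here; the zero of both barriers is the separated molecules; for the free energies every molecule counts as an ideal gas at 1 atm and 298.15 K; two freely moving molecules have become one body at the saddle point, which trades translation and rotation for vibration, and the free energy counts this trade where the electronic energy does not.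

In electronic energy the calculation gives 17.6 kcal/mol for the tert-butyl member and 12.3 kcal/mol for the 4-nitrophenyl member; between the two lies a gap of 5.3 kcal/mol, the 4-nitrophenyl member being the lower.

For the tert-butyl member the barrier in free energy is 31.3 kcal/mol, for the 4-nitrophenyl member it is 25.8 kcal/mol: the two lie 5.5 kcal/mol apart, and the 4-nitrophenyl member has the lower barrier.

The tert-butyl member's barrier moves by +13.7 kcal/mol from electronic energy to free energy, the 4-nitrophenyl member's by +13.5 kcal/mol; with its sign, as the 4-nitrophenyl member's barrier less the tert-butyl member's, the gap reads -5.3 kcal/mol and then -5.5 kcal/mol: a move of 0.2 kcal/mol.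

Taking the counted pairs of the class together, 533 pairs of 315 reactions, by size, the median move is 13.3 kcal/mol for a barrier and 0.6 kcal/mol for a gap, and eight gaps of ten move by 1.9 kcal/mol or less; 344 of the pairs have a gap that is called in electronic energy: in free energy the order is kept in 265 of these, turned round in 4 and too close to call in 75; the count takes in this pair too.

With a further pair of the class in view, carry the gap over from electronic energy to free energy unchanged and allow 1.9 kcal/mol, which covers eight cases of ten; against a gap's 0.6 kcal/mol, a barrier's own median move is 13.3 kcal/mol: twice as much or more; how true the harmonic treatment is lies outside these numbers.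

For this pair the gap's move is 0.2 kcal/mol: within the 1.9 kcal/mol that covers eight cases of ten; the order of the two holds, with the 4-nitrophenyl member the lower in electronic energy as in free energy.

How often such an estimate holds was counted on some computed cases of the class; for further cases it may hold less often.

B3LYP-D3(BJ)/def2-SVP puts the electronic barriers too low: on the same geometries ωB97M-V/def2-TZVP gives 24.4 kcal/mol for the tert-butyl member and 20.6 kcal/mol for the 4-nitrophenyl member.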